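Two structures meet in `[CH2:9]=[NH+:5][CH2-:6].C[C:4]#[C:1]c1ccc(Br)cc1>>C[C:4]1=[C:1](c2ccc(Br)cc2)[CH2:6][NH:5][CH2:9]1`. The dipole has two methylene ends, C9 and C6, on the nitrogen N5, which bears one hydrogen and a formal positive charge, while C6 bears the formal negative charge. The alkyne has a methyl group on C4 and a para-bromophenyl ring on C1. The step drawn here, read from left to right, is a 1,3-dipolar cycloaddition of an azomethine ylide to an alkyne. Two bonds form, C9-C4 and C6-C1, and C9-N5 drops to a single bond. The product is a five-membered ring of C4, C1, C6, N5 and C9 that keeps a double bond between C4 and C1.

The forecaster reasoned that the unstabilized dipole was high in energy and would react fast. The forecaster thought the two alkyne substituents only mildly helpful, so the alkyne would be a moderate partner. The barrier should come mostly from bending the linear alkyne. The forecaster expected the ring closure to be downhill because two strong carbon-carbon sigma bonds would form while only a weak delocalized pi system and one alkyne pi bond would be consumed.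

Quoting a barrier takes a convention: unless something else is named, an energy here is an electronic energy at ωB97M-V/def2-TZVP on geometries from B3LYP-D3(BJ)/def2-SVP in the gas phase and a barrier is counted from the complex of the two partners. The calculation gives a 5.6 kcal/mol barrier at ωB97M-V/def2-TZVP//B3LYP-D3(BJ)/def2-SVP in the gas phase, in electronic energy, above the complex of the two partners. The blind forecast of 9.0 kcal/mol for the barrier in electronic energy above the complex of the two partners at ωB97M-V/def2-TZVP//B3LYP-D3(BJ)/def2-SVP in the gas phase turned out 3.4 kcal/mol too high.

Other levels can be applied to the same structures. With the saddle point and the minima on both sides kept as optimised at B3LYP-D3(BJ)/def2-SVP, the barrier in electronic energy above the complex of the two partners in the gas phase comes to 4.3 kcal/mol at B3LYP-D3(BJ)/def2-SVP, 3.8 kcal/mol at M06-2X/6-31G(d), 5.8 kcal/mol at M06-2X/def2-TZVP, 2.9 kcal/mol at PBE0-D3(BJ)/def2-SVP and 5.6 kcal/mol at ωB97M-V/def2-TZVP. Each alternative can be set against the level that supplied the geometries. In the first case, with B3LYP-D3(BJ)/def2-SVP as the reference, M06-2X/6-31G(d)//B3LYP-D3(BJ)/def2-SVP moves the barrier, counted from the complex of the two partners, by no more than 0.5 kcal/mol, in electronic energy in the gas phase: the two values count as about the same. In the second, with B3LYP-D3(BJ)/def2-SVP as the reference, M06-2X/def2-TZVP//B3LYP-D3(BJ)/def2-SVP gives a barrier, counted from the complex of the two partners, that is 1.5 kcal/mol higher, in electronic energy in the gas phase. The third case completes the comparison: with B3LYP-D3(BJ)/def2-SVP as the reference, PBE0-D3(BJ)/def2-SVP//B3LYP-D3(BJ)/def2-SVP gives a barrier, counted from the complex of the two partners, that is 1.4 kcal/mol lower, in electronic energy in the gas phase.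

Solvent enters last, through continuum models of two liquids. For the first liquid, the barrier, counted from the complex of the two partners, moves by 0.0 kcal/mol on the way from the gas phase into a conductor-like polarizable continuum model of acetonitrile, at B3LYP-D3(BJ)/def2-SVP, in electronic energy: the two values count as about the same; the barrier, counted from the complex of the two partners, moves by 0.4 kcal/mol on the way from the gas phase into the SMD (solvation model based on density) continuum model of acetonitrile, at B3LYP-D3(BJ)/def2-SVP, in electronic energy: the two values count as about the same. For the second liquid, the barrier, counted from the complex of the two partners, moves by 0.1 kcal/mol on the way from the gas phase into a conductor-like polarizable continuum model of toluene, at B3LYP-D3(BJ)/def2-SVP, in electronic energy: the two values count as about the same; the barrier, counted from the complex of the two partners, moves by 0.2 kcal/mol on the way from the gas phase into the SMD (solvation model based on density) continuum model of toluene, at B3LYP-D3(BJ)/def2-SVP, in electronic energy: the two values count as about the same.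

Where does the step lead? The path ends with a reaction energy of -82.2 kcal/mol at ωB97M-V/def2-TZVP//B3LYP-D3(BJ)/def2-SVP in the gas phase, in electronic energy, between the minima at the two ends of the path. The calculation also gives a reaction energy of -75.7 kcal/mol at B3LYP-D3(BJ)/def2-SVP in the gas phase, in electronic energy, between the minima at the two ends of the path. The blind forecast of -72.0 kcal/mol for the reaction energy in electronic energy between the minima at the two ends of the path at ωB97M-V/def2-TZVP//B3LYP-D3(BJ)/def2-SVP in the gas phase turned out 10.2 kcal/mol too high.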